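On seeing `C[NH:4][CH2:3][CH:7]=[O:1]`, the forecaster pictured one fragmentation in which the aldehyde hydrogen H7 and the amine hydrogen H4 would be handed to each other. As drawn, the carbon C7 carries H7 and the oxygen O1, the methylene carbon C3 joins C7 to the nitrogen N4, and N4 carries H4 and a methyl group. The products are `[C-:7]#[O+:1]`, `[CH2:3]=[N:4]C` and `[H][H]`. To reach them, H4-H7 forms, while C7-H7, N4-H4 and C3-C7 each break.

The forecaster reasoned that the lone pair on nitrogen would push toward the methylene carbon as the carbon-carbon bond gave way. It reasoned that the methyl group on nitrogen would lend some further support to that shift. The cost was nevertheless expected to be high, since two bonds to hydrogen would have to be loosened in one act. The forecaster argued that the two hydrogens would have to meet at short distance within a ring. It reasoned that the cleavage of the carbon-carbon bond would add to the distortion required. The forecaster thought that the products should lie above the reactant in energy, so it concluded that the saddle point should sit on the product side. For the two bonds to hydrogen the forecaster expected unequal stretches. The aldehydic carbon was thought to let go of its hydrogen readily once the carbon-carbon bond had weakened, so that bond should be the longer of the two at the saddle point. The bond from nitrogen to hydrogen was expected to be harder to loosen, and its stretch should be the shorter one.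

The geometry comes before the energy. In the optimised saddle point, five of the six named atoms form a ring, and one bond that changes lies outside it. The question of the aldehyde hydrogen starts from C7-H7 measuring 1.13 Å at the reactant end of the path. The saddle point has C7-H7 measuring 1.66 Å at the transition state. For this distance, the forecast of 1.50 Å for C7-H7 is 0.16 Å shorter than the calculated value. The amine hydrogen starts from N4-H4 measuring 1.02 Å at the reactant end of the path. In the computed structure of the saddle point one finds N4-H4 measuring 1.35 Å at the transition state. The forecast of 1.35 Å for N4-H4 is exactly the calculated value and counts as a hit. Two of the remaining distances of the ring are H4-H7 measuring 0.96 Å and C3-C7 measuring 2.16 Å.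

How far each bond has come is a matter of bond orders, and by bond order is meant the Wiberg bond order in the IAO basis, by charge the IAO charge, at B3LYP-D3(BJ)/def2-SVP. C7-H7 has made 65% of its change in bond order at the transition state, and C3-C7 has made 63% of its change in bond order. N4-H4 has made 56% of its change in bond order, and H4-H7 has made 48% of its change in bond order. On average the four forming and breaking bonds stand at 58% of their change in bond order. The path has a single stage. On the place of the saddle point along the path, the blind forecast that the transition state would be late does not hold: the saddle point is central.

What remains is the height of the climb. For the energies, the level is ωB97M-V/def2-TZVP//B3LYP-D3(BJ)/def2-SVP in the gas phase and the energies are given in electronic energy, unless something else is named; a barrier is counted from the minimum at the reactant end of the path. The calculation gives a 28.2 kcal/mol reaction energy in electronic energy between the minima at the two ends of the path at ωB97M-V/def2-TZVP//B3LYP-D3(BJ)/def2-SVP in the gas phase. The fragmentation passes over a 70.1 kcal/mol barrier in electronic energy above the minimum at the reactant end of the path at ωB97M-V/def2-TZVP//B3LYP-D3(BJ)/def2-SVP in the gas phase. Set against this value, the blind forecast of 65.0 kcal/mol for the barrier in electronic energy above the minimum at the reactant end of the path at ωB97M-V/def2-TZVP//B3LYP-D3(BJ)/def2-SVP in the gas phase lies 5.1 kcal/mol under the calculated value.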